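Put the two structures side by side, `[CH:2]#[C:8][C:9](=O)[OH:4]` and `[CH:2]#[C:8][C:9](=O)[O:4]C=C`, and tell me what you see. Each has a carbon-carbon triple bond between C8 and C2, with C8 joined to the carbonyl carbon C9, and C9 carries the single-bonded oxygen O4. What sits on O4? In the hydrogen member it is a hydrogen, in the vinyl member a vinyl group, and that is the whole difference. Now draw the products, `O=[c:9]1[cH:2][c:8]1[OH:4]` and `C=C[O:4][c:8]1[cH:2][c:9]1=O`. Each is drawn with a three-membered carbon ring. Compare the two ends and you see that O4 has moved from C9 to C8: O4-C8 forms, C9-C2 forms and C9-O4 breaks. Where has your change landed? On O4 itself, an atom that gains one bond and loses another. At the transition state the reacting atoms form a ring of four atoms.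

What would you guess from that alone? The forecaster pictured O4 bound to C9 and C8 at once in a bridge. The forecaster reasoned that such a bridging oxygen should want its lone pairs free. A vinyl group on O4 would already share one lone pair, and that sharing would have to be partly given up in the bridge. A hydrogen on O4 should leave both lone pairs available. The forecaster concluded that the hydrogen member would have the lower barrier, and it guessed how wide the gap would be.

What follows is electronic energy at ωB97M-V/def2-TZVP on geometries from B3LYP-D3(BJ)/def2-SVP in the gas phase wherever nothing else is named, with each barrier counted from the minimum at the reactant end of the path. The blind forecast that the hydrogen member would have the lower barrier does not hold: the barrier in electronic energy above the minimum at the reactant end of the path at ωB97M-V/def2-TZVP//B3LYP-D3(BJ)/def2-SVP in the gas phase for the vinyl member, 64.6 kcal/mol, is lower than that for the hydrogen member, 74.4 kcal/mol. On the size of the difference, the blind forecast of 1.5 kcal/mol for the gap by which the hydrogen member would lie below the other, both barriers taken in electronic energy above the minimum at the reactant end of the path at ωB97M-V/def2-TZVP//B3LYP-D3(BJ)/def2-SVP in the gas phase, came out 11.3 kcal/mol too large. How far apart do the two barriers stand? The barrier in electronic energy above the minimum at the reactant end of the path at ωB97M-V/def2-TZVP//B3LYP-D3(BJ)/def2-SVP in the gas phase of the vinyl member lies 9.8 kcal/mol below that of the hydrogen member.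

Now open up the transition states. By bond order is meant the Wiberg bond order in the IAO basis, at B3LYP-D3(BJ)/def2-SVP. The group you changed sits on O4. The bonds to ask about next are the two at that oxygen. Take the one that breaks, C9-O4. In the optimised structures, C9-O4 at the transition state of the vinyl member, 1.97 Å, is longer than that bond at the transition state of the hydrogen member, 1.88 Å. How far has it come in bond order? The share of its change in bond order that C9-O4 has made at the transition state of the vinyl member, 79%, is larger than that at the transition state of the hydrogen member, 69%. Now O4-C8, the new bond at the same oxygen. There, O4-C8 at the transition state of the vinyl member, 1.78 Å, is longer than that bond at the transition state of the hydrogen member, 1.70 Å, and the share of its change in bond order that O4-C8 has made at the transition state of the vinyl member, 36%, is smaller than that at the transition state of the hydrogen member, 43%. Then comes C9-C2, the other bond that forms. The two members are about the same in the C9-C2 distance and the share of its change in bond order that C9-C2 has made, all at the transition state.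

Take each member on its own. At the transition state of the hydrogen member, O4-C8 is less advanced than C9-O4, and at the transition state of the hydrogen member, C9-C2 is less advanced than O4-C8. At the transition state of the vinyl member, O4-C8 is less advanced than C9-O4, and at the transition state of the vinyl member, O4-C8 is further along than C9-C2.

Where does each step end? The reaction energy in electronic energy between the minima at the two ends of the path at ωB97M-V/def2-TZVP//B3LYP-D3(BJ)/def2-SVP in the gas phase for the vinyl member, 10.2 kcal/mol, is lower than that for the hydrogen member, 19.7 kcal/mol.

How does the barrier go with the C9-O4 distance at the transition state?

In this pair the lower barrier in electronic energy above the minimum at the reactant end of the path at ωB97M-V/def2-TZVP//B3LYP-D3(BJ)/def2-SVP in the gas phase goes with the longer C9-O4 distance at the transition state.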